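Step in question, `C[N:4]=[N+:7]=[N-:5].CCO[C:6]1=[CH:1]CCCC1>>CCO[C@:6]12CCCC[C@H:1]1[N:4](C)[N:7]=[N:5]2`: two bonds to make, N4-C1 and N5-C6. C1-C6 drops to a single bond and N4-N7 drops to a single bond. No pair of atoms comes apart in the drawing. As drawn, from left to right, this step is a 1,3-dipolar cycloaddition of an azide to an alkene.

The methyl group stands on N4, and N4 ends up on C1, the ring carbon that carries a hydrogen. The ethoxy group stands on C6, and N5 ends up on that carbon. N7 is the middle nitrogen: in `C[N:4]=[N+:7]=[N-:5]` it carries the formal plus charge and N5 the formal minus, and in `CCO[C@:6]12CCCC[C@H:1]1[N:4](C)[N:7]=[N:5]2` both charges are gone. At the saddle point the reacting atoms C1, C6, N4, N5 and N7 form a ring of five atoms.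

That saddle point and the minima on both sides were optimised at B3LYP-D3(BJ)/def2-SVP in the gas phase. Every other level below is a single point on those geometries. Open questions: how high is the barrier, what is the reaction energy, and how far do those two numbers differ from level to level?

What follows is electronic energy at B3LYP-D3(BJ)/def2-SVP in the gas phase, with each barrier counted from the separated molecules, wherever nothing else is named. For the saddle point, the calculation gives a 20.4 kcal/mol barrier in electronic energy above the separated molecules at B3LYP-D3(BJ)/def2-SVP in the gas phase. The step as a whole comes with a -26.1 kcal/mol reaction energy in electronic energy between the separate, relaxed molecules of the two sides at B3LYP-D3(BJ)/def2-SVP in the gas phase.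

Now the same structures, one functional after another. The second level in line yields a 28.4 kcal/mol barrier in electronic energy above the separated molecules at B3LYP/6-31G(d)//B3LYP-D3(BJ)/def2-SVP in the gas phase. For the whole step, the same single point has a -18.1 kcal/mol reaction energy in electronic energy between the separate, relaxed molecules of the two sides at B3LYP/6-31G(d)//B3LYP-D3(BJ)/def2-SVP in the gas phase. Seen as a shift, going from B3LYP-D3(BJ)/def2-SVP to B3LYP/6-31G(d)//B3LYP-D3(BJ)/def2-SVP, in electronic energy in the gas phase, raises the barrier, counted from the separated molecules, by 8.0 kcal/mol.

On to a third level, with another functional and another basis set. Its single point brings a 29.9 kcal/mol barrier in electronic energy above the separated molecules at M06-2X/def2-TZVP//B3LYP-D3(BJ)/def2-SVP in the gas phase. The two ends of the step stand at a -25.1 kcal/mol reaction energy in electronic energy between the separate, relaxed molecules of the two sides at M06-2X/def2-TZVP//B3LYP-D3(BJ)/def2-SVP in the gas phase. As a shift, going from B3LYP-D3(BJ)/def2-SVP to M06-2X/def2-TZVP//B3LYP-D3(BJ)/def2-SVP, in electronic energy in the gas phase, raises the barrier, counted from the separated molecules, by 9.5 kcal/mol.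

Last, a fourth level. Here the saddle point comes out with a 25.8 kcal/mol barrier in electronic energy above the separated molecules at ωB97X-D/6-311+G(d,p)//B3LYP-D3(BJ)/def2-SVP in the gas phase. The step overall carries a -30.0 kcal/mol reaction energy in electronic energy between the separate, relaxed molecules of the two sides at ωB97X-D/6-311+G(d,p)//B3LYP-D3(BJ)/def2-SVP in the gas phase. Written as a shift, going from B3LYP-D3(BJ)/def2-SVP to ωB97X-D/6-311+G(d,p)//B3LYP-D3(BJ)/def2-SVP, in electronic energy in the gas phase, raises the barrier, counted from the separated molecules, by 5.4 kcal/mol.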